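The bonds to be made and broken in this step carry the atom labels of `C=[N:8][CH:9](N)[CH:1](N)[CH:4]=C>>N/[CH:9]=[CH:1]\N.C=[N:8][CH:4]=C`. In this step, as in every member of its class, a carbon-nitrogen bond forms, a carbon-carbon bond breaks, a carbon-nitrogen bond breaks and a carbon-carbon single bond becomes a double bond; the members are steps that start from one molecule, all from two public data sets and recomputed here. For the class it counts which bonds change and which of them share an atom, nothing else in the molecule; no member has more than 10 non-hydrogen atoms. The reactant is a single open chain of six atoms with two amino groups on it, and no atom in it carries a formal charge. At one end of the chain N8 is doubly bonded to a methylene carbon and singly bonded to C9. C9 and C1 are neighbours; each bears one amino group and one hydrogen, and the drawing assigns no configuration at either. The vinyl group on C1 is attached through C4, which bears one hydrogen. C4-N8 forms, C1-C4 breaks, C9-N8 breaks and C9-C1 rises to a double bond. At the saddle point the reacting atoms C1, C4, C9 and N8 form a ring of four atoms. Two molecules result. In one, the new double bond joins C9 and C1, each now bearing its amino group and one hydrogen, with the two amino groups drawn on the same side. In the other, the new bond joins N8 to C4, a chain in which N8 stands between a methylene carbon and the vinyl carbon C4. Measured from the minimum at the reactant end of the path, the two barriers share one level, B3LYP-D3(BJ)/def2-SVP, which also gave geometries and harmonic frequencies; the gas counts as ideal, 1 atm, 298.15 K; in this class one molecule passes through the saddle point. The Gibbs free energy of activation is the electronic barrier plus the changes in zero-point energy and thermal enthalpy, plus the entropy term, which is minus the temperature times the change in entropy. The electronic barrier of this step, 61.8 kcal/mol, becomes 61.6 kcal/mol in free energy: the correction amounts to -0.2 kcal/mol. 387 steps of the class are counted: their median correction is -1.9 kcal/mol, and four of five run from -3.4 kcal/mol to -0.8 kcal/mol; this step's correction lies over that range. A margin of 1.5 kcal/mol around the electronic barrier less 1.9 kcal/mol took in at least four in five of these steps: keep it for a further step. Here: 61.8 kcal/mol less 1.9 kcal/mol leaves 59.9 kcal/mol, against 61.6 kcal/mol computed: 1.7 kcal/mol apart, outside the margin.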